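How high is the barrier of this step, and which of the numbers people quote for it is the barrier?

Look at the drawing first: `COC(=O)[N:4]=[N+:6]=[N-:7].C[C:8]#[C:9]C1CCC1>>COC(=O)[n:4]1[n:6][n:7][c:8](C)[c:9]1C1CCC1`. N4 carries the methoxycarbonyl group and is bonded to N6, with N7 at the other end of the azide. C8 and C9 share the triple bond; C8 bears a methyl group and C9 a cyclobutyl ring. Two bonds form, N4-C9 and N7-C8. The product has a five-membered ring.

As drawn, from left to right, this step is a 1,3-dipolar cycloaddition of an azide to an alkyne.

From the structures alone, the ester group should lower the frontier orbitals of the azide and make it a more reactive dipole than an alkyl azide would be. The forecaster reasoned that an internal alkyne would react less readily than a terminal one, and it expected the ester to bring the barrier back down. The forecaster reasoned that trading two pi bonds for two sigma bonds and closing the new ring would release energy. It reasoned that the ester on nitrogen would somewhat reduce that gain.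

Now we can put a number on the climb. Unless something else is named, an energy here is an electronic energy at ωB97M-V/def2-TZVP on geometries from B3LYP-D3(BJ)/def2-SVP in the gas phase and a barrier is counted from the separated molecules.

For this step the calculation arrives at a 19.9 kcal/mol barrier in electronic energy above the separated molecules at ωB97M-V/def2-TZVP//B3LYP-D3(BJ)/def2-SVP in the gas phase. The blind forecast of 22.0 kcal/mol for the barrier in electronic energy above the separated molecules at ωB97M-V/def2-TZVP//B3LYP-D3(BJ)/def2-SVP in the gas phase was 2.1 kcal/mol too high.

That is the bare electronic value, and the other kinds of energy belong to the same saddle point. With zero-point energy included, the step carries a 20.5 kcal/mol barrier in electronic energy with zero-point energy above the separated molecules at ωB97M-V/def2-TZVP//B3LYP-D3(BJ)/def2-SVP in the gas phase. Enthalpy gives a 20.1 kcal/mol barrier in enthalpy above the separated molecules at ωB97M-V/def2-TZVP//B3LYP-D3(BJ)/def2-SVP in the gas phase. Free energy comes next, and the harmonic treatment yields a 33.7 kcal/mol barrier in free energy (harmonic, 1 atm) above the separated molecules at ωB97M-V/def2-TZVP//B3LYP-D3(BJ)/def2-SVP in the gas phase.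

The treatment of low modes after Grimme lets the entropy of each vibration lie between that of a harmonic oscillator and that of a free rotor, closer to the rotor the softer the vibration, while zero-point energy and enthalpy stay harmonic. With that treatment the step has a 34.2 kcal/mol barrier in free energy (low modes after Grimme, 1 atm) above the separated molecules at ωB97M-V/def2-TZVP//B3LYP-D3(BJ)/def2-SVP in the gas phase. Moving the standard state brings a 32.3 kcal/mol barrier in free energy (low modes after Grimme, 1 M) above the separated molecules at ωB97M-V/def2-TZVP//B3LYP-D3(BJ)/def2-SVP in the gas phase. Harmonic vibrations at that standard state give a 31.8 kcal/mol barrier in free energy (harmonic, 1 M) above the separated molecules at ωB97M-V/def2-TZVP//B3LYP-D3(BJ)/def2-SVP in the gas phase.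

Now to where the step leads. The calculation reaches a reaction energy of -65.2 kcal/mol in electronic energy between the separate, relaxed molecules of the two sides at ωB97M-V/def2-TZVP//B3LYP-D3(BJ)/def2-SVP in the gas phase. The path itself spans a reaction energy of -59.9 kcal/mol in electronic energy between the minima at the two ends of the path at ωB97M-V/def2-TZVP//B3LYP-D3(BJ)/def2-SVP in the gas phase. The geometry method alone has a reaction energy of -57.6 kcal/mol in electronic energy between the minima at the two ends of the path at B3LYP-D3(BJ)/def2-SVP in the gas phase. The blind forecast of -60.0 kcal/mol for the reaction energy in electronic energy between the separate, relaxed molecules of the two sides at ωB97M-V/def2-TZVP//B3LYP-D3(BJ)/def2-SVP in the gas phase was 5.2 kcal/mol too high.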